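`C[C:6](=O)[O:4]/[CH:7]=[CH:1]\[C:5](c1c(F)c(F)c(F)c(F)c1F)=[O:8]>>C[C:6](=O)[O:8]/[C:5](c1c(F)c(F)c(F)c(F)c1F)=[CH:1]\[CH:7]=[O:4]`

`C[C:6](=O)[O:4]/[CH:7]=[CH:1]\[C:5](c1ccccn1)=[O:8]>>C[C:6](=O)[O:8]/[C:5](c1ccccn1)=[CH:1]\[CH:7]=[O:4]`

The pair shown is made of two reactions of a single class: from left to right as drawn, a 1,5-shift of an acyl group between the two oxygens of an enol ester of a 1,3-dicarbonyl compound each time.

The pentafluorophenyl member and the 2-pyridyl member share one reacting frame: a chain of O4, C7, C1, C5 and O8, with an acetyl group whose carbonyl carbon is C6. On the left-hand side of each reaction stands an enol ester that carries the acetyl group on O4 and has a ketone at C5, with O8 as its carbonyl oxygen. On the right-hand side stands an enol ester that carries the acetyl group on O8 and has an aldehyde at C7, with O4 as its carbonyl oxygen. In both reactions the right-hand side has the new bond O8-C6, and O4-C6 is lost. C5-C1 rises to a double bond, and C7-O4 rises to a double bond. O8-C5 drops to a single bond, and C1-C7 drops to a single bond. The one group that is changed stands on C5. In the pentafluorophenyl member it is a benzene ring with five fluorine atoms; in the 2-pyridyl member it is a pyridine ring whose nitrogen is next to the ring carbon bonded to C5. On both sides of each reaction this group sits on C5, an atom whose bonds change. O8 and C1 are next to C5, and C7, O4 and C6 are further off.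

What is compared throughout is the electronic reaction energy at B3LYP-D3(BJ)/def2-SVP; in the solvent model no structure is relaxed again: reactants and products stand as optimised in the gas phase; lower means further towards the negative; at 1.0 kcal/mol or less apart, two reaction energies are too close to call; one definition serves both members: right-hand side less left-hand side, taken between the reactant and the product, each at its lowest located minimum.

The reaction energies in the gas phase are 3.2 kcal/mol (the pentafluorophenyl member) and 2.0 kcal/mol (the 2-pyridyl member); the difference comes to 1.2 kcal/mol, and the lower value belongs to the 2-pyridyl member.

For the reaction energy in a conductor-like polarizable continuum model of toluene the calculation returns 3.3 kcal/mol for the pentafluorophenyl member and 2.3 kcal/mol for the 2-pyridyl member: a difference of 1.0 kcal/mol, too close to call.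

The difference, the 2-pyridyl member's reaction energy less the pentafluorophenyl member's, is what a formal exchange would cost or give: the 2-pyridyl member's reaction forwards together with the pentafluorophenyl member's backwards.

As the medium changes, the pentafluorophenyl member's reaction energy shifts by +0.1 kcal/mol, the 2-pyridyl member's by +0.3 kcal/mol; the difference was -1.2 kcal/mol and becomes -1.0 kcal/mol: a change of 0.2 kcal/mol.

For this class the count runs over 292 pairs, which draw on 222 reactions: signs aside, the median is 0.1 kcal/mol for a reaction energy's shift and 0.2 kcal/mol for a difference's change, and 0.4 kcal/mol bounds the change in eight pairs out of ten; a lower member can be named in the gas phase in 76 pairs: in the conductor-like model of toluene the same member is lower in 63, the other in none, and the call is too close in 13; this pair is part of that count.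

Looking ahead to the next pair of this class, estimate the difference in the conductor-like model of toluene by the one in the gas phase; eight times out of ten the two lie within 0.4 kcal/mol; in 63 of the 76 ranked pairs the lower member stays the same; single reaction energies are shifted no more than differences in this class: 0.1 kcal/mol against 0.2 kcal/mol in the median; whether the continuum model is right in itself, these counts do not say.

Carried over unchanged, this pair's difference would be off by 0.2 kcal/mol, within the 0.4 kcal/mol allowed; in the gas phase the lower reaction energy belongs to the 2-pyridyl member; in the conductor-like model of toluene the call is too close.

How often such an estimate holds was counted on some computed cases of the class; for further cases it may hold less often.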